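Let us put the step on the board: `FC(F)([C@@]1(C(=Cc2c(cccc2)O1)[C:5]([O-:7])=O)OCc1cc(no1)-c1cc2c(cccc2)cc1)F.C[CH2:6][Br:3]>>o1c(cc(-c2cc3ccccc3cc2)n1)CO[C@@]1(Oc2c(C=C1[C:5]([O:7][CH2:6]C)=O)cccc2)C(F)(F)F.[Br-:3]`. The forecaster pictured a single backside displacement, with O7 attacking C6 and bromide leaving. The change drawn is an SN2 attack on an alkyl halide by a carboxylate. We can read the essentials off the drawing. C5 is the carboxylate carbon and O7 is its charged oxygen. C6 is the methylene carbon of the bromoethane and carries Br3. So O7-C6 forms and C6-Br3 breaks in the same step.

Now we follow the forecaster's reasoning on the barrier. The forecaster reasoned that a carboxylate is a modest nucleophile. It thought a bare anion would be quite reactive, and it judged bromide a good leaving group. The forecaster expected a clearly exothermic step because bromide would hold its charge better than a carboxylate. The forecaster argued that the trifluoromethyl group and the two oxygens on the neighbouring carbon would stabilise the negative charge. It thought conjugation with the ring alkene would do the same. That should make O7 less nucleophilic than in a simple alkyl carboxylate and raise the barrier slightly. The forecaster expected the methyl group on C6 to raise the barrier compared with a methyl halide. It expected the remote substituents on the substrate to matter little. The forecaster concluded with a single figure for the barrier. The forecaster expected C6-Br3 to be stretched beyond its normal length at the saddle point. It expected the forming O7-C6 bond to stand longer than a finished bond there. The forecaster also guessed a length for each bond.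

Now we turn to the calculation. The origin of coordinates and energies is a neural network potential named OrbMol v2. Let us agree that gas-phase electronic energy is meant, measured from the complex of both partners, unless said otherwise. How high is the climb? We find an 18.2 kcal/mol barrier. The blind forecast of 19.0 kcal/mol for the barrier lay 0.8 kcal/mol too high. A single starting conformer lies behind the barrier.

We need one convention more: GFN2-xTB provided the Wiberg bond orders and the charges. The saddle point has O7-C6 with a bond order of 0.27 at the transition state, C6-Br3 with a bond order of 0.55 and C5-O7 with a bond order of 1.42.

Take the bond that breaks, with C6-Br3 at 1.97 Å at the reactant end and C6-Br3 at 2.47 Å in the transition structure. The guess of 2.40 Å for C6-Br3 ended up 0.07 Å too short. The bond that forms shows O7-C6 of length 1.47 Å at the product end of the path and O7-C6 at 2.08 Å at the transition state. The forecast of 2.02 Å for O7-C6 ended up 0.06 Å too short. The potential was fitted to ωB97M-V/def2-TZVPD.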